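In `C[C:4](C)=[CH:2][CH:8]=O>>C[CH:4](C)[CH:2]=[C:8]=O`, the bond C4-H8 has to be made and the bond C8-H8 has to be broken. This step is classed by the bonds that change in it: a carbon-hydrogen bond forms, a carbon-hydrogen bond breaks, a carbon-carbon single bond becomes a double bond and a carbon-carbon double bond becomes a single bond; the other members are steps that start from one molecule, taken from a public data set and computed anew, that share this pattern. In the steps of one class the same bonds change and the same ones share an atom; the members have at most 8 non-hydrogen atoms.

The reactant is an unsaturated aldehyde with a chain of three carbons, C4, C2 and C8, and five carbon atoms in all. Its aldehyde carbon, C8, bears a doubly bonded oxygen and the hydrogen H8, and it is joined to C2 by a single bond. C2 bears one hydrogen of its own and is joined to C4 by a double bond. C4 bears two methyl groups and no hydrogen. Reactant and product are isomers, with the same atoms in both. H8 starts on C8 and ends on C4, the carbon at the far end of the chain, with C2 between the two. In the same step C8-C2 rises to a double bond and C4-C2 drops to a single bond. At the saddle point the reacting atoms C4, C2, C8 and H8 form a ring of four atoms. The product is a ketene, and what is new in it is the C4-H8 bond and the C8-C2 double bond: C8 now bears no hydrogen and has a double bond on each side, and C4, with the former H8 as its new hydrogen, is a saturated carbon.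

In this class one molecule passes through the saddle point; its barriers here are measured from the minimum at the reactant end of the path, at B3LYP-D3(BJ)/def2-SVP, gas phase, on that level's own geometries and harmonic frequencies. No vibration is ever at rest; what all of them keep at absolute zero is the zero-point energy, and its change enters the barrier. The electronic barrier of this step, 69.7 kcal/mol, becomes 66.0 kcal/mol with zero-point energy: the correction amounts to -3.7 kcal/mol. 194 steps counted for the class: a median correction of -4.1 kcal/mol, four in five between -4.6 kcal/mol and -3.4 kcal/mol; this step's correction lies inside that range. With 4.1 kcal/mol taken off, the electronic barrier met the barrier with zero-point energy within 0.7 kcal/mol in at least four of five counted steps; the same serves for a further step of the class. What the median correction gives here, 65.6 kcal/mol, misses the computed 66.0 kcal/mol by 0.4 kcal/mol: inside the margin.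

How often such an estimate holds was counted on some computed cases of the class; for further cases it may hold less often.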